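Which bonds have to be made and broken here, and between which labelled atoms? Start from the reaction as drawn: `C/[N+:6]([CH2-:7])=[CH:2]/C#N.C[C:3]#[CH:5]>>C[N:6]1[CH2:7][CH:5]=[C:3](C)[C@@H:2]1C#N`. The step drawn here, read from left to right, is a 1,3-dipolar cycloaddition of an azomethine ylide to an alkyne. Two bonds form, C2-C3 and C7-C5, and no bond breaks. And what becomes of the alkyne? C3-C5 is a triple bond on the left of the arrow and a double bond on the right.

Now look at each molecule in turn. What do you see in the ylide `[CH2-:7]/[N+:6](C)=[CH:2]\C#N`? Its reacting core is the chain C2, N6, C7. N6 stands in the middle of that chain, carries a formal positive charge and bears a methyl group. C7 is a methylene end with a formal negative charge, joined to N6 by a single bond. C2 is joined to N6 by a double bond, and it bears one hydrogen and a cyano group.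

What about the alkyne `[CH:5]#[C:3]C`? It is a terminal alkyne: C3 bears a methyl group and C5 bears a hydrogen. Which end of the ylide goes to which alkyne carbon? As drawn, you join the cyano-bearing C2 to the methyl-bearing C3, and the methylene end C7 to C5.

That gives you the product `C[C:3]1=[CH:5][CH2:7][N:6](C)[C@H:2]1C#N`, with a new five-membered ring made of N6, C7, C5, C3 and C2, and the C3-C5 double bond inside that ring. N6 is now a neutral nitrogen with three single bonds, and C2 is a stereocentre, drawn with one defined configuration.

Barriers from the complex of the two partners, in electronic energy, in the gas phase, on geometries optimised at B3LYP-D3(BJ)/def2-SVP. From the separated molecules this step's barrier at B3LYP-D3(BJ)/def2-SVP reads 1.9 kcal/mol; they first bind to a complex 6.2 kcal/mol below them, and from that complex the barriers here are counted. The depth of the complex is no sharp number here: in a double-zeta basis close partners borrow each other's basis functions, and that lowers both the complex and the transition state by a few kcal/mol against the separated molecules. 8.1 kcal/mol at B3LYP-D3(BJ)/def2-SVP, 9.4 kcal/mol at B3LYP-D3(BJ)/def2-TZVP: this step's barrier moves by +1.3 kcal/mol between the two. Its class, 137 steps computed alike, has a median of +0.9 kcal/mol for that change, with eight of ten from +0.2 kcal/mol to +1.4 kcal/mol: this step lies inside that span. What to allow for on a next step of this class computed alike: 0.7 kcal/mol around the barrier at B3LYP-D3(BJ)/def2-SVP with the class's median added, as in eight of ten or more of these steps. This step's own sum, 9.0 kcal/mol, misses its barrier at B3LYP-D3(BJ)/def2-TZVP by 0.4 kcal/mol: within the allowance; with nothing added the two barriers lie 1.3 kcal/mol apart; this step is one of the 137 steps counted.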